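The alkene `C/[CH:2]=[CH:9]\CC#N` carries a methyl group on C2 and a cyanomethyl group on C9, and the alkene `C/[CH:2]=[CH:9]\C(F)(F)F` carries the same methyl group on C2 and a trifluoromethyl group on C9. Both meet the same molecule, `[CH2-:1][N+:5]#[C:3]CC`, whose ethyl group sits on C3 and whose methylene end is C1, with N5 between them. The cyanomethyl member is drawn as `CC[C:3]#[N+:5][CH2-:1].C/[CH:2]=[CH:9]\CC#N>>CC[C:3]1=[N:5][CH2:1][C@@H:2](C)[C@H:9]1CC#N`. Two bonds form in each member, C3-C9 and C1-C2, while C9-C2 drops to a single bond and C3-N5 drops from a triple to a double bond. The product `CCC1=NC[C@@H](C)[C@H]1CC#N` holds a five-membered ring with one nitrogen in it, and the trifluoromethyl member gives `CCC1=NC[C@H](C)[C@@H]1C(F)(F)F`.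

Only the group on C9 differs, and C9 is itself an atom that gains a bond. In the trifluoromethyl group, the carbon bearing the three fluorines is attached directly to C9. In the cyanomethyl group, a methylene stands between C9 and the cyano group.

The forecaster reasoned that the directly attached trifluoromethyl group would pull electron density strongly out of the double bond. It expected this pull to polarise the alkene and to narrow the gap between the filled orbital of the dipole and the empty orbital of the alkene. The forecaster judged that the intervening methylene would insulate the double bond in the cyanomethyl member and leave a weaker inductive pull. That alkene should then behave much like a plain dialkyl olefin. The forecaster concluded that the trifluoromethyl member should have the lower barrier and guessed a size for the gap.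

What follows is electronic energy at ωB97M-V/def2-TZVP on geometries from B3LYP-D3(BJ)/def2-SVP in the gas phase, with each barrier counted from the separated molecules, wherever nothing else is named. As for the ordering of the two members, the blind forecast that the trifluoromethyl member would have the lower barrier holds: the barrier in electronic energy above the separated molecules at ωB97M-V/def2-TZVP//B3LYP-D3(BJ)/def2-SVP in the gas phase for the cyanomethyl member, 4.5 kcal/mol, is higher than that for the trifluoromethyl member, 2.0 kcal/mol. The blind forecast of 3.0 kcal/mol for the gap by which the trifluoromethyl member would lie below the other, both barriers taken in electronic energy above the separated molecules at ωB97M-V/def2-TZVP//B3LYP-D3(BJ)/def2-SVP in the gas phase, came out 0.5 kcal/mol too large, which counts as a hit. Taken from one member to the other, the barrier in electronic energy above the separated molecules at ωB97M-V/def2-TZVP//B3LYP-D3(BJ)/def2-SVP in the gas phase of the cyanomethyl member lies 2.5 kcal/mol above that of the trifluoromethyl member. A second pair of barriers belongs beside these: the barrier in electronic energy above the separated molecules at B3LYP-D3(BJ)/def2-SVP in the gas phase for the cyanomethyl member, 1.2 kcal/mol, is higher than that for the trifluoromethyl member, -1.9 kcal/mol.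

The transition states come next. The varied group stands on C9. The bond that reaches that atom is C3-C9. Bond orders are Wiberg bond orders in the IAO basis, at B3LYP-D3(BJ)/def2-SVP. Across the pair, the two members are about the same in the C3-C9 distance, the mean share of their change in bond order that the two forming bonds have made and the synchronicity, all at the transition state.

C1-C2 closes at the other alkene carbon, the one bearing the methyl group. Here the two transition states can be set side by side: C1-C2 at the transition state of the cyanomethyl member, 2.45 Å, is shorter than that bond at the transition state of the trifluoromethyl member, 2.53 Å. Within the cyanomethyl member, C3-C9 at the transition state of the cyanomethyl member, 2.43 Å, and C1-C2, 2.45 Å, are about the same, and at the transition state of the cyanomethyl member, C1-C2 and C3-C9 are about equally far along. Within the trifluoromethyl member, C3-C9 at the transition state of the trifluoromethyl member, 2.46 Å, is shorter than C1-C2, 2.53 Å, and at the transition state of the trifluoromethyl member, C1-C2 and C3-C9 are about equally far along. For the position on the path, the transition state is early in both members.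

The step ends in the ring of the product, and the calculation sets the two ends of the change against each other: the reaction energy in electronic energy between the separate, relaxed molecules of the two sides at ωB97M-V/def2-TZVP//B3LYP-D3(BJ)/def2-SVP in the gas phase for the trifluoromethyl member, -79.3 kcal/mol, is lower than that for the cyanomethyl member, -78.0 kcal/mol.

Does the C1-C2 distance at the transition state go along with the barrier in this pair?

In this pair the lower barrier in electronic energy above the separated molecules at ωB97M-V/def2-TZVP//B3LYP-D3(BJ)/def2-SVP in the gas phase goes with the longer C1-C2 distance at the transition state.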